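The bonds to be made in `N#CC[N:3]=[N+:9]=[N-:2].CC[C:5]#[C:8]C(=O)OC>>CC[c:5]1[n:2][n:9][n:3](CC#N)[c:8]1C(=O)OC` are N3-C8 and N2-C5, the bonds whose order has to be reduced are N3-N9, N9-N2 and C8-C5, and none of the three existing links between these atoms is broken outright. The step drawn here, read from left to right, is a 1,3-dipolar cycloaddition of an azide to an alkyne. The azide `N#CC[N:3]=[N+:9]=[N-:2]` is a chain of three nitrogen atoms, and both links of that chain are drawn as double bonds. N3 stands at one end of the chain and carries the cyanomethyl group, joined through its methylene carbon. N9 is the central atom and bears the formal positive charge. N2 is the unsubstituted end and bears the formal negative charge. The cyano group lies two bonds away from N3 and stays outside the reacting atoms. The alkyne `CC[C:5]#[C:8]C(=O)OC` has its triple bond between C8 and C5, and both of these carbon atoms are substituted. C5 carries an ethyl group, and C8 carries the methyl ester group, joined through its carbonyl carbon. Neither alkyne carbon bears a hydrogen atom. Each molecule is neutral overall, and the step joins them with the loss of no atom. The product `CC[c:5]1[n:2][n:9][n:3](CC#N)[c:8]1C(=O)OC` holds a new five-membered ring of three nitrogen atoms and two carbon atoms, closed by the new bonds N3-C8 and N2-C5. In that ring, the nitrogen bearing the cyanomethyl group is bonded to the carbon bearing the ester group, and the unsubstituted end of the azide is bonded to the carbon bearing the ethyl group. The product is drawn with every atom formally neutral. Barriers from the separated molecules, in electronic energy, in the gas phase, on geometries optimised at B3LYP-D3(BJ)/def2-SVP. +6.4 kcal/mol: by so much this step's barrier moves from B3LYP-D3(BJ)/def2-SVP, 10.9 kcal/mol, to ωB97M-V/def2-TZVP, 17.3 kcal/mol. Of its class 125 steps are computed alike: for them that move has a median of +5.8 kcal/mol, and eight of ten lie between +5.1 kcal/mol and +6.7 kcal/mol: this step lies inside that span. In eight of ten or more of these steps the class's median, added to the barrier at B3LYP-D3(BJ)/def2-SVP, gave the barrier at ωB97M-V/def2-TZVP to within 0.9 kcal/mol: on a next step of the class computed alike allow for that much. For this step too the sum came within the allowance: 16.7 kcal/mol, 0.6 kcal/mol from its barrier at ωB97M-V/def2-TZVP.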